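Question: how does the boat path of the rearrangement `CN(C)/[CH:1]=[CH:9]/[O:8][CH2:6]/[CH:5]=[CH:3]\C>>CN(C)[C@H:1]([C@@H:3](C)[CH:5]=[CH2:6])[CH:9]=[O:8]` run, where does its transition state lie, and in what sequence do the two sigma bonds change?

Start from the reactant `CN(C)/[CH:1]=[CH:9]/[O:8][CH2:6]/[CH:5]=[CH:3]\C` as drawn. C1 carries a dimethylamino group and is doubly bonded to C9, which is attached to O8. O8 is linked through the methylene carbon C6 to the alkene carbons C5 and C3, and C3 bears a methyl group. In the product `CN(C)[C@H:1]([C@@H:3](C)[CH:5]=[CH2:6])[CH:9]=[O:8]` the amino group still sits on C1 and the methyl group on C3, and these two carbons are now joined. The new bond C1-C3 forms. The bond O8-C6 breaks. C9-O8 rises to a double bond, giving the aldehyde, and C6-C5 rises to a double bond, giving the terminal vinyl group. C1-C9 drops to a single bond, and C5-C3 drops to a single bond. The reacting atoms form a ring of six atoms at the transition state, in a boat shape.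

From the structures alone, the forecaster reasoned, mistakenly, that the amino group would make C1 a strong nucleophile (that group in fact donates to the far carbon of the double bond, C9). It reasoned that C1 should therefore attack C3 while the allylic carbon-oxygen bond was still intact. The forecaster argued that a lone methyl group on the allyl part would give little support to cation character there, so that a breaking of the ether bond in advance should be disfavoured. Since both sigma bonds are coupled through one cyclic array, the forecaster expected a single pass with no intermediate. It expected the transition state to sit near the middle of the path. For the height, the forecaster thought that the amino group would bring the barrier down, while the boat shape and the methyl group on C3 should add to it again.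

Now follow the path from the reactant end. Two conventions come in here: barriers are counted from the minimum at the reactant end of the path; unless something else is named they are given in electronic energy, in the gas phase, at B3LYP-D3(BJ)/def2-SVP, and bond orders are Wiberg bond orders in the IAO basis. Look at the two sigma bonds at the start of the stretch: at 3% of the stretch of the path in which the bonds change the electronic energy at B3LYP-D3(BJ)/def2-SVP in the gas phase is 12.4 kcal/mol above the minimum at the reactant end of the path, with C1-C3 at 2.93 Å (bond order 0.01), O8-C6 at 1.55 Å (0.84). The next thing to ask is where the top of the profile stands, and the transition state lies at 36% of the stretch of the path in which the bonds change. The climb to that point amounts to a barrier of 25.0 kcal/mol in electronic energy above the minimum at the reactant end of the path at B3LYP-D3(BJ)/def2-SVP in the gas phase. On the same geometries the second method yields a barrier of 34.0 kcal/mol in electronic energy above the minimum at the reactant end of the path at ωB97M-V/def2-TZVP//B3LYP-D3(BJ)/def2-SVP in the gas phase. Concerning the height, the blind forecast of 26.0 kcal/mol for the barrier in electronic energy above the minimum at the reactant end of the path at B3LYP-D3(BJ)/def2-SVP in the gas phase was 1.0 kcal/mol too high, which counts as a hit. Beyond the top, look again at the distance between C1 and C3 and at what remains between O8 and C6: at 50% of the stretch of the path in which the bonds change the electronic energy at B3LYP-D3(BJ)/def2-SVP in the gas phase is 23.7 kcal/mol above the minimum at the reactant end of the path, with C1-C3 at 2.52 Å (bond order 0.29), O8-C6 at 2.34 Å (0.16). Turning to the sequence: the blind forecast that C1-C3 would change before O8-C6 along the path does not hold: along the path C1-C3 lags behind O8-C6. The forecast that the transition state would be central holds: judged by how far the bond changes have come, the transition state is central. As to the number of stages, the forecast that the path would run in one stage holds: the path has a single stage.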